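Seeing `[cH:7]1[cH:9]ccc2C3(c4ccccc4N[c:1]12)C=C(C#N)C(=O)N3/N=C\c1ccc(N(C)C)cc1.[CH3:3]>>c1cc(ccc1/C=N\N1[C@]2(C3[C:1](Nc4c2cccc4)[C@@H:7]([CH:9]=CC=3)[CH3:3])C=C(C1=O)C#N)N(C)C`, the forecaster thought at once of C7 as an unsubstituted aromatic carbon beside C1, the carbon with the bridging amine nitrogen. The change drawn is an attack of a small carbon radical on a ring carbon of a six-membered aromatic ring. In the substrate C7 is bonded to C1 and C9 within the ring, and in the product C7 bears the methyl carbon C3 and a hydrogen, with the unpaired electron drawn on C1.

The forecaster reasoned that the ring would lose its aromatic character and spread the unpaired electron over C1 and the positions conjugated with it. A methyl radical was thought to be small, reactive and nearly neutral in polarity. The forecaster expected an early, exothermic step from such a radical. The cost should come mainly from the onset of that loss, offset by a strong new carbon-carbon bond. The forecaster argued that attack at C7 would place spin density on C1 beside the nitrogen lone pair. That lone pair should stabilise the developing radical through a three-electron interaction. The forecaster judged the ring electron-rich and expected that to suit the methyl radical, mistakenly taking the radical to be slightly electrophilic when it is, if anything, weakly nucleophilic. Both effects were thought to lower the barrier slightly. The forecaster reasoned that hindrance at C7 should be negligible because that carbon carried only hydrogen and the spiro centre was remote. Any long-range polar effect from the cyano-bearing ring should be small. The forecaster concluded that the transition state should lie clearly above the separate molecules. An early transition state should leave the forming C7-C3 bond long, well beyond its final length.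

The origin of both geometries and energies is a neural network potential named OrbMol v2. Gas-phase electronic energy is meant, measured from the separate molecules. The calculation assigns this step a 6.0 kcal/mol barrier. The blind forecast of 7.0 kcal/mol for the barrier came out 1.0 kcal/mol too high. The step carries a reaction energy of -20.1 kcal/mol between the separated, relaxed molecules of the two sides. The path started from one initial conformer.

The ring bonds at C7 come next. The computed geometries have C7-C1 measuring 1.40 Å in the path's first minimum, C7-C1 at 1.42 Å in the transition structure and C7-C1 at 1.50 Å in the path's last minimum. For the second ring bond they have C9-C7 measuring 1.38 Å at the reactant end, C9-C7 at 1.41 Å at the transition state and C9-C7 at 1.50 Å at the end of the path. The new bond comes out with a C7-C3 distance of 1.55 Å at the product end of the path and C7-C3 at 2.20 Å in the transition state. The guess of 2.30 Å for C7-C3 turned out 0.10 Å too long. The potential mimics ωB97M-V with def2-TZVPD. The energy of the separated reactants was raised by four tenths of a kcal/mol, to match DFT on similar steps.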